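`C[N:2](C)Cc1ccco1.N#C[CH2:1][Br:8]`

N2 of `C[N:2](C)Cc1ccco1` carries two methyl groups and a methylene bearing a furan ring. C1 of `N#C[CH2:1][Br:8]` carries a cyano group and a bromine, Br8. Drawn whole, the change is `C[N:2](C)Cc1ccco1.N#C[CH2:1][Br:8]>>C[N+:2](C)(Cc1ccco1)[CH2:1]C#N.[Br-:8]`.

The step drawn here, read from left to right, is a Menshutkin reaction (an amine with an alkyl halide).

N2-C1 forms and C1-Br8 breaks in the same step. Two neutral molecules go in, and a cation with a positive N2 comes out beside a bromide ion. That much the drawing settles. It leaves two questions open: how high is the climb, and how much energy does the whole step release?

The forecaster reasoned that a cyano group on C1 would lower the barrier by spreading the electron density gathering on that carbon. It thought bromide a good leaving group. It judged the amine a good nucleophile, if somewhat weaker than a simple trialkylamine. The forecaster expected a barrier below that of an unactivated alkyl bromide with a tertiary amine. The forecaster reasoned that the surrounding medium would stabilise the ammonium cation and the compact bromide strongly enough to make the step downhill. It argued that the cyano group one carbon from the positive nitrogen would destabilise the cation. The step should then be less downhill than with a plain alkyl group on that carbon.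

What has to be known first is the height of the saddle point, and that needs the terms of the count fixed. What follows is electronic energy at ωB97M-V/def2-TZVP on geometries from B3LYP-D3(BJ)/ma-def2-SVP (with p functions on hydrogen) in a conductor-like polarizable continuum model of acetonitrile wherever nothing else is named, with each barrier counted from the separated molecules; the geometries were optimised in that medium too.

So how high is it? The calculation gives an 11.5 kcal/mol barrier in electronic energy above the separated molecules at ωB97M-V/def2-TZVP//B3LYP-D3(BJ)/ma-def2-SVP (with p functions on hydrogen) in a conductor-like polarizable continuum model of acetonitrile. The blind forecast of 17.0 kcal/mol for the barrier in electronic energy above the separated molecules at ωB97M-V/def2-TZVP//B3LYP-D3(BJ)/ma-def2-SVP (with p functions on hydrogen) in a conductor-like polarizable continuum model of acetonitrile came out 5.5 kcal/mol too high.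

Yet is that the only number that deserves the name of barrier? Bare electronic energy leaves the vibrations out, so each further kind of energy has to be checked in turn. First on the ladder comes a 12.8 kcal/mol barrier in electronic energy with zero-point energy above the separated molecules at ωB97M-V/def2-TZVP//B3LYP-D3(BJ)/ma-def2-SVP (with p functions on hydrogen) in a conductor-like polarizable continuum model of acetonitrile. Next stands a 12.9 kcal/mol barrier in enthalpy above the separated molecules at ωB97M-V/def2-TZVP//B3LYP-D3(BJ)/ma-def2-SVP (with p functions on hydrogen) in a conductor-like polarizable continuum model of acetonitrile. The step after that brings a 24.6 kcal/mol barrier in free energy (harmonic, 1 atm) above the separated molecules at ωB97M-V/def2-TZVP//B3LYP-D3(BJ)/ma-def2-SVP (with p functions on hydrogen) in a conductor-like polarizable continuum model of acetonitrile.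

How much of this rests on the softest vibrations? The treatment of low modes after Grimme gives each vibration an entropy between that of a harmonic oscillator and that of a free rotor, closer to the rotor the softer the vibration, while zero-point energy and enthalpy stay harmonic. With that treatment the calculation has a 25.7 kcal/mol barrier in free energy (low modes after Grimme, 1 atm) above the separated molecules at ωB97M-V/def2-TZVP//B3LYP-D3(BJ)/ma-def2-SVP (with p functions on hydrogen) in a conductor-like polarizable continuum model of acetonitrile.

The standard state still needs asking about. One choice yields a 22.7 kcal/mol barrier in free energy (harmonic, 1 M) above the separated molecules at ωB97M-V/def2-TZVP//B3LYP-D3(BJ)/ma-def2-SVP (with p functions on hydrogen) in a conductor-like polarizable continuum model of acetonitrile. Its counterpart with the softened modes is a 23.8 kcal/mol barrier in free energy (low modes after Grimme, 1 M) above the separated molecules at ωB97M-V/def2-TZVP//B3LYP-D3(BJ)/ma-def2-SVP (with p functions on hydrogen) in a conductor-like polarizable continuum model of acetonitrile.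

A sceptic also asks where the count begins. The two partners can form a complex, and that minimum is a starting point of its own. Measured from there, the saddle point stands at a 14.9 kcal/mol barrier in electronic energy above the complex of the two partners at ωB97M-V/def2-TZVP//B3LYP-D3(BJ)/ma-def2-SVP (with p functions on hydrogen) in a conductor-like polarizable continuum model of acetonitrile. The same start yields a 17.4 kcal/mol barrier in free energy (harmonic, 1 atm) above the complex of the two partners at ωB97M-V/def2-TZVP//B3LYP-D3(BJ)/ma-def2-SVP (with p functions on hydrogen) in a conductor-like polarizable continuum model of acetonitrile. How far apart do the two starting points lie? Counted from the complex of the two partners the barrier in electronic energy at B3LYP-D3(BJ)/ma-def2-SVP (with p functions on hydrogen) in a conductor-like polarizable continuum model of acetonitrile is 5.1 kcal/mol higher than counted from the separated molecules. One caution: in a basis of this size each partner borrows the other's basis functions once the two are close, which lowers the complex and the transition state by a few kcal/mol against the separated molecules (basis-set superposition).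

Where, then, does the step lead? The path ends with a reaction energy of -22.6 kcal/mol in electronic energy between the minima at the two ends of the path at ωB97M-V/def2-TZVP//B3LYP-D3(BJ)/ma-def2-SVP (with p functions on hydrogen) in a conductor-like polarizable continuum model of acetonitrile. The geometry level shows a reaction energy of -24.1 kcal/mol in electronic energy between the minima at the two ends of the path at B3LYP-D3(BJ)/ma-def2-SVP (with p functions on hydrogen) in a conductor-like polarizable continuum model of acetonitrile. The two sides show a reaction energy of -19.8 kcal/mol in electronic energy between the separate, relaxed molecules of the two sides at ωB97M-V/def2-TZVP//B3LYP-D3(BJ)/ma-def2-SVP (with p functions on hydrogen) in a conductor-like polarizable continuum model of acetonitrile. The blind forecast of -13.0 kcal/mol for the reaction energy in electronic energy between the separate, relaxed molecules of the two sides at ωB97M-V/def2-TZVP//B3LYP-D3(BJ)/ma-def2-SVP (with p functions on hydrogen) in a conductor-like polarizable continuum model of acetonitrile came out 6.8 kcal/mol too high.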